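`C[Si](C)(C)[N:6]=[N+:8]=[N-:4].C[C:3](C#N)=[CH2:9]`

Five atoms carry the change at the saddle point: N6, N8 and N4 of the azide `C[Si](C)(C)N=[N+]=[N-]`, and C3 and C9 of the alkene `C=C(C)C#N`. In the labelled reaction `C[Si](C)(C)[N:6]=[N+:8]=[N-:4].C[C:3](C#N)=[CH2:9]>>C[Si](C)(C)[N:6]1[N:8]=[N:4][CH2:9][C@@:3]1(C)C#N`, these atoms meet end to end.

Which bonds must change? N6 bears the trimethylsilyl group and N4 is the free end of the azide. C3 bears a methyl group and the cyano group, while C9 is the methylene end. N6-C3 forms and N4-C9 forms. C3-C9 and N6-N8 each drop to a single bond. The product is `C[C@@]1(C#N)CN=NN1[Si](C)(C)C`, with the silyl group on the nitrogen next to the carbon that holds methyl and cyano.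

Where do the structures come from? The saddle point and the minima on both sides were optimised at B3LYP-D3(BJ)/def2-SVP; the two remaining levels are single points on those structures.

From where is the climb counted, and in which kind of energy? Throughout, barriers are counted from the separated molecules; unless something else is named they are given in electronic energy, in the gas phase, at B3LYP-D3(BJ)/def2-SVP.

How high is the climb at the level of the geometries? The calculation finds a barrier of 14.4 kcal/mol in electronic energy above the separated molecules at B3LYP-D3(BJ)/def2-SVP in the gas phase.

What does the other level with the same basis set give? Here the computed value is a barrier of 13.8 kcal/mol in electronic energy above the separated molecules at PBE0-D3(BJ)/def2-SVP//B3LYP-D3(BJ)/def2-SVP in the gas phase.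

And the third level? The single points yield a barrier of 23.1 kcal/mol in electronic energy above the separated molecules at M06-2X/def2-TZVP//B3LYP-D3(BJ)/def2-SVP in the gas phase.

What lies on the product side? The level of the geometries has a reaction energy of -17.9 kcal/mol in electronic energy between the separate, relaxed molecules of the two sides at B3LYP-D3(BJ)/def2-SVP in the gas phase. Next stands a reaction energy of -24.8 kcal/mol in electronic energy between the separate, relaxed molecules of the two sides at PBE0-D3(BJ)/def2-SVP//B3LYP-D3(BJ)/def2-SVP in the gas phase. The third entry is a reaction energy of -17.4 kcal/mol in electronic energy between the separate, relaxed molecules of the two sides at M06-2X/def2-TZVP//B3LYP-D3(BJ)/def2-SVP in the gas phase.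

How does each barrier stand against the one at the geometry's own level? In electronic energy in the gas phase, the change from B3LYP-D3(BJ)/def2-SVP to PBE0-D3(BJ)/def2-SVP//B3LYP-D3(BJ)/def2-SVP moves the barrier, counted from the separated molecules, by 0.5 kcal/mol, which counts as about the same. In electronic energy in the gas phase, the change from B3LYP-D3(BJ)/def2-SVP to M06-2X/def2-TZVP//B3LYP-D3(BJ)/def2-SVP raises the barrier, counted from the separated molecules, by 8.7 kcal/mol.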